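`CC/[CH:4]=[N+:7](/C)[O-:9].CC[C:6]#[CH:1]>>CC[C@H:4]1[N:7](C)[O:9][CH:1]=[C:6]1CC`

`CC(=O)/[CH:4]=[N+:7](/C)[O-:9].CC[C:6]#[CH:1]>>CC[C:6]1=[CH:1][O:9][N:7](C)[C@@H:4]1C(C)=O`

One class holds both reactions shown: taken from left to right as drawn, either one is a 1,3-dipolar cycloaddition of a nitrone to an alkyne.

The single change between the two structures lies on C4 of the nitrone: the ethyl member carries an ethyl group there, the acetyl member an acetyl group. In each member the left-hand side holds two separate molecules. One is the nitrone, with C4 double-bonded to N7, a methyl group and O9 on N7, a formal positive charge on N7 and a formal negative charge on O9. The other, the same in both members, is an alkyne with the triple bond C6-C1, an ethyl group on C6 and a hydrogen on C1. The right-hand side holds one neutral molecule, a five-membered ring running through C4, N7, O9, C1 and C6. In both members this ring has two bonds absent from the left-hand side, C4-C6 and O9-C1. C4-N7 drops to a single bond, and C6-C1 is a double bond on the right-hand side. The formal charges on N7 and O9 are gone. The changed group stands directly on C4, an atom whose bonds change, on both sides of the reaction. In the acetyl member its carbonyl carbon is the atom bonded to C4, and the carbonyl oxygen lies one atom beyond that carbon, on no bond that changes.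

Only the level changes; the reaction energies stay electronic and in the gas phase; reactants and products keep the structures optimised at B3LYP-D3(BJ)/def2-SVP, at whichever level their energy is computed; lower means more negative or less positive, and a lower member is named only where the two differ by more than 1.0 kcal/mol; a reaction energy is, for both members, the difference between the separate, relaxed molecules of the two sides, left-hand side subtracted from right-hand side.

The reaction energies at B3LYP/def2-SVP are -40.3 kcal/mol (the ethyl member) and -38.9 kcal/mol (the acetyl member), so that the ethyl member lies 1.4 kcal/mol lower.

The ethyl member's reaction energy at B3LYP-D3(BJ)/def2-SVP amounts to -47.4 kcal/mol, the acetyl member's to -46.7 kcal/mol; neither is named as the lower, since 0.7 kcal/mol is too close to call.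

The acetyl member's reaction energy less the ethyl member's equals the energy of an exchange on paper, in which the acetyl member's reaction runs forwards and the ethyl member's backwards.

The step from B3LYP/def2-SVP to B3LYP-D3(BJ)/def2-SVP changes the reaction energy of the ethyl member by -7.1 kcal/mol and that of the acetyl member by -7.8 kcal/mol; the difference reads +1.4 kcal/mol at B3LYP/def2-SVP and +0.7 kcal/mol at B3LYP-D3(BJ)/def2-SVP and so changes by 0.7 kcal/mol.

The count for this class covers 482 pairs built from 461 reactions: a pair's difference changes by a median of 0.6 kcal/mol, against 6.6 kcal/mol for a reaction energy alone, both as sizes; in eight pairs out of ten the change is 1.2 kcal/mol or less; ranking is possible at B3LYP/def2-SVP for 345 pairs: at B3LYP-D3(BJ)/def2-SVP the ranking comes out the same in 291, opposite in 1, too close to call in 53; this pair is one of the pairs counted for the class.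

If a further pair from the class is to be judged, take the difference at B3LYP-D3(BJ)/def2-SVP to be its value at B3LYP/def2-SVP: within 1.2 kcal/mol of that value eight times out of ten; in 291 of the 345 ranked pairs the lower member stays the same; single reaction energies are shifted at least twice as much, 6.6 kcal/mol against 0.6 kcal/mol in the median; the 1.2 kcal/mol reflects how the differences scatter, not how accurate either level is.

The rule, applied to this pair, misses by 0.7 kcal/mol, within the 1.2 kcal/mol allowed; and a ranking is possible at B3LYP/def2-SVP (the ethyl member lower) but not at B3LYP-D3(BJ)/def2-SVP.

How often such an estimate holds was counted on some computed cases of the class; for further cases it may hold less often.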